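Reading the groups off the drawing, for later me: `CO[C:6]([O:8][CH2:9][C:7](c1cccc(C#N)c1)=[CH2:4])=[S:1]>>CO[C:6](=[O:8])[S:1][CH2:4][C:7](c1cccc(C#N)c1)=[CH2:9]`. On the left, C6 carries a methoxy group, a double bond to S1 and a single bond to O8. O8 is joined to the methylene carbon C9, and C9 to C7. C7 bears a phenyl ring with a cyano group meta to the point of attachment, plus a double bond to the terminal methylene carbon C4. The two atoms that have to meet, S1 and C4, are both doubly bonded chain ends: S1 on C6, C4 on C7. As drawn, from left to right, this step is a concerted [3,3] rearrangement of an O-allylic thiono compound to the S-allylic thiolo compound.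

Sulfur end: S1-C4 forms, a new carbon-sulfur single bond, and C4 is now a methylene carbon between S1 and C7. Oxygen end: O8-C9 breaks. S1-C6 drops to a single bond and C6-O8 rises to a double bond, which leaves C6 with the methoxy group, the carbonyl oxygen O8 and S1. C7-C4 drops to a single bond and C9-C7 rises to a double bond, making C9 the new terminal methylene carbon on C7. At the saddle point S1, C6, O8, C9, C7 and C4 form a ring of six atoms, a chair.

Gas phase, electronic energies, barriers from the reactant at its lowest located minimum; the geometries come from B3LYP-D3(BJ)/def2-SVP. At M06-2X/def2-TZVP this step's barrier is 31.4 kcal/mol, at ωB97M-V/def2-TZVP 30.4 kcal/mol: a move by -1.0 kcal/mol. Its class, 201 steps computed alike, has a median of -1.1 kcal/mol for that change, with eight of ten from -1.5 kcal/mol to -0.6 kcal/mol: this step lies inside that span. For a next step computed alike expect the barrier at ωB97M-V/def2-TZVP within 0.5 kcal/mol of its barrier at M06-2X/def2-TZVP plus the class's median: in the class itself that held for eight of ten or more of the steps. This step's own two misses: 1.0 kcal/mol with nothing added, 0.1 kcal/mol with the median added (30.3 kcal/mol against 30.4 kcal/mol); the second is within the allowance. This step is itself among the 201 steps counted.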